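`CC[N:1]=[N+:6]=[N-:5].c1coc([C:9]#[CH:2])c1`

Two bonds have to be made in this step, N1-C2 and N5-C9, and as drawn none has to be broken: N1-N6, N6-N5 and C2-C9 all remain, as bonds of the ring in the product. The step runs `CC[N:1]=[N+:6]=[N-:5].c1coc([C:9]#[CH:2])c1>>CC[n:1]1[n:6][n:5][c:9](-c2ccco2)[cH:2]1`. As drawn, from left to right, this step is a 1,3-dipolar cycloaddition of an azide to an alkyne.

The azide `CC[N:1]=[N+:6]=[N-:5]` carries the ethyl group on N1. N6 is its central nitrogen, with the formal positive charge, and N5 is its terminal nitrogen, with the formal negative charge; N1-N6 and N6-N5 are both drawn double. The alkyne `c1coc([C:9]#[CH:2])c1` ends in C2, which bears a hydrogen, and C9 bears the furan ring; C2-C9 is drawn triple. The drawing pairs the ends of the two molecules: N1 goes with the terminal carbon C2, and N5 goes with C9. The product `CC[n:1]1[n:6][n:5][c:9](-c2ccco2)[cH:2]1` holds a new ring of five atoms, N1, N6, N5, C9 and C2. N1 and C9 are both joined to C2, so the two substituted ring atoms stand one atom apart. All atoms of the two molecules reappear in the product, and the ethyl group and the furan ring are drawn alike on both sides.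

What the drawing leaves open is the energy of the step and the shape of its path. The level is B3LYP-D3(BJ)/def2-SVP in the gas phase, the energies are given in electronic energy and a barrier is counted from the complex of the two partners, unless something else is named. Charges are IAO charges and bond orders are Wiberg bond orders in the IAO basis.

The atoms to watch are N1 with C2, and N5 with C9. In the calculation, once 3% of the stretch of the path in which the bonds change lies behind, the electronic energy at B3LYP-D3(BJ)/def2-SVP in the gas phase has come to 12.6 kcal/mol above the complex of the two partners; N1-C2 measures 2.42 Å (bond order 0.09), N5-C9 measures 2.61 Å (0.06).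

Where does the transition state lie? The transition state lies at 30% of the stretch of the path in which the bonds change.

How high is the climb to it? The computed climb comes to a barrier of 18.0 kcal/mol in electronic energy above the complex of the two partners at B3LYP-D3(BJ)/def2-SVP in the gas phase. Beside it stands a barrier of 21.9 kcal/mol in electronic energy above the complex of the two partners at ωB97M-V/def2-TZVP//B3LYP-D3(BJ)/def2-SVP in the gas phase.

How far have N1-C2 and N5-C9 come at the transition state? The two forming bonds have made 21% of their change in bond order at the transition state, on average: by that measure (under 40% early, over 60% late) it is early; where it lies on the way, in per cent of the stretch, is another measure. Along the path the bonds change in one stage.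

Then N1-C2 and N5-C9 are the bonds to look at again. Once 74% of the stretch of the path in which the bonds change lies behind, the electronic energy at B3LYP-D3(BJ)/def2-SVP in the gas phase has come to 18.5 kcal/mol below the complex of the two partners; N1-C2 measures 1.65 Å (bond order 0.94), N5-C9 measures 1.73 Å (0.91).

From the point at 74% of that stretch the energy has 53.1 kcal/mol yet to fall to the minimum at the product end of the path. For the step the calculation finds a reaction energy that comes to -71.6 kcal/mol in electronic energy between the minima at the two ends of the path at B3LYP-D3(BJ)/def2-SVP in the gas phase.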